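Let us start with the drawing. We have a six-membered ring, `[CH:7]1=[C:5](c2ncco2)[CH2:8][N:6]=[N:1][CH2:3]1`. N1 and N6 are joined by a double bond, and each nitrogen carries a methylene carbon: C3 on N1, C8 on N6. C3 is bonded to C7 and C8 to C5, and C5 and C7 share the ring's carbon-carbon double bond. C5 bears the oxazole ring, while C7 bears a single hydrogen. In this step C8-N6 and C3-N1 break, which leaves dinitrogen, `N#N`, and the open diene `C=CC(=C)c1ncco1`.

From these structures the forecaster pictured a concerted loss of dinitrogen in one motion. It argued that two weak carbon-nitrogen single bonds would be traded for an extra nitrogen-nitrogen bond in an exceptionally stable molecule. The hydrocarbon fragment should also gain conjugation, and that would add to the driving force. The forecaster concluded that the reaction would run downhill beyond what a retro-Diels-Alder expelling an alkene would release, a mistaken comparison, since expelling an alkene in this way normally costs energy. On the barrier, a conjugating oxazole ring on C5 should stabilise the delocalisation developing at C5 and C7. The forecaster expected a barrier in the range usual for thermal nitrogen extrusion from such rings, somewhat reduced by that substituent.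

So how high is the climb? We first agree on terms: unless something else is named, an energy here is an electronic energy at ωB97M-V/def2-TZVP on geometries from B3LYP-D3(BJ)/def2-SVP in the gas phase, and a barrier is counted from the reactant at its lowest located minimum. For the bare electronic energy, the calculation finds a 13.4 kcal/mol barrier in electronic energy above the reactant at its lowest located minimum at ωB97M-V/def2-TZVP//B3LYP-D3(BJ)/def2-SVP in the gas phase. The blind forecast of 32.0 kcal/mol for the barrier in electronic energy above the reactant at its lowest located minimum at ωB97M-V/def2-TZVP//B3LYP-D3(BJ)/def2-SVP in the gas phase lies 18.6 kcal/mol over the calculated value.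

Across the whole step we have a reaction energy in electronic energy between the separate, relaxed molecules of the two sides at ωB97M-V/def2-TZVP//B3LYP-D3(BJ)/def2-SVP in the gas phase that comes to -33.6 kcal/mol. As for the driving force, the blind forecast of -45.0 kcal/mol for the reaction energy in electronic energy between the separate, relaxed molecules of the two sides at ωB97M-V/def2-TZVP//B3LYP-D3(BJ)/def2-SVP in the gas phase lies 11.4 kcal/mol under the calculated value.

Now we keep the same saddle point and vary what we call its energy. Zero-point energy is the vibrational energy that every molecule retains even in its lowest vibrational state. With that term included, we write an 11.7 kcal/mol barrier in electronic energy with zero-point energy above the reactant at its lowest located minimum at ωB97M-V/def2-TZVP//B3LYP-D3(BJ)/def2-SVP in the gas phase. The thermal terms bring us to an 11.8 kcal/mol barrier in enthalpy above the reactant at its lowest located minimum at ωB97M-V/def2-TZVP//B3LYP-D3(BJ)/def2-SVP in the gas phase. The next kind of energy is free energy, and here we have an 11.6 kcal/mol barrier in free energy (harmonic, 1 atm) above the reactant at its lowest located minimum at ωB97M-V/def2-TZVP//B3LYP-D3(BJ)/def2-SVP in the gas phase. Treating the low modes after Grimme, we get an 11.6 kcal/mol barrier in free energy (low modes after Grimme, 1 atm) above the reactant at its lowest located minimum at ωB97M-V/def2-TZVP//B3LYP-D3(BJ)/def2-SVP in the gas phase. Moving the standard state as well, we arrive at an 11.6 kcal/mol barrier in free energy (low modes after Grimme, 1 M) above the reactant at its lowest located minimum at ωB97M-V/def2-TZVP//B3LYP-D3(BJ)/def2-SVP in the gas phase.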